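Which ring of atoms carries the bond changes in `C1CO[B:8]([CH2:5][CH:6]=[CH2:1])O1.FC[CH:9]=[O:3]>>FC[C@H:9]([CH2:1][CH:6]=[CH2:5])[O:3][B:8]1OCCO1`? At the saddle point the reacting atoms form a ring of six, C1, C6, C5, B8, O3 and C9, in a boat shape.

As drawn, from left to right, this step is an allylboration of an aldehyde.

What are the two molecules? In `[CH2:1]=[CH:6][CH2:5][B:8]1OCCO1`, B8 stands in a five-membered ring with two oxygens and an ethylene bridge. It also bears C5, a methylene carbon joined to C6, and C6 is doubly bonded to the terminal methylene carbon C1. The partner `[O:3]=[CH:9]CF` is fluoroacetaldehyde: C9 is the aldehyde carbon, doubly bonded to O3, and it bears one hydrogen and the fluoromethyl group.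

Which bonds change? Two bonds form and one breaks. C1-C9 forms between the terminal methylene carbon and the aldehyde carbon. B8-O3 forms between boron and the carbonyl oxygen. C5-B8 breaks. Along the allyl chain, C1-C6 drops to a single bond and C6-C5 rises to a double bond, while O3-C9 drops to a single bond.

What is new in the product `[CH2:5]=[CH:6][CH2:1][C@@H:9](CF)[O:3][B:8]1OCCO1`? C9 is now a stereocentre bearing O3, C1, hydrogen and the fluoromethyl group. B8 bears O3 in place of C5, and C5 is the methylene end of a terminal double bond.

The two barriers told here count from the separated molecules; in this class two molecules meet at the saddle point; all at B3LYP-D3(BJ)/def2-SVP, geometries and harmonic frequencies too, as ideal gases at 298.15 K and 1 atm each. A free energy of activation holds more than the electronic barrier: the changes in zero-point energy and thermal enthalpy, and the entropy change times minus the temperature. +18.4 kcal/mol: that is the correction of this step, whose barrier is 3.6 kcal/mol in electronic energy and 22.0 kcal/mol in free energy. By itself the entropy term is +17.6 kcal/mol: two molecules that moved freely are one unit at the saddle point, and that motion is now vibration. 56 steps of the class are counted: their median correction is +17.2 kcal/mol, and four of five run from +16.3 kcal/mol to +18.2 kcal/mol; this step's correction lies over that range. With 17.2 kcal/mol added, the electronic barrier met the barrier in free energy within 1.0 kcal/mol in at least four of five counted steps; the same serves for a further step of the class. The rule's answer for this step is 20.8 kcal/mol, the calculated barrier 22.0 kcal/mol; they part by 1.2 kcal/mol: outside the margin.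

How often such an estimate holds was counted on some computed cases of the class; for further cases it may hold less often.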